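`C[C:8]#[N+:7][C-:6](c1ccco1)[CH:3]=[C:9](C)[CH3:5]`

I start with the bonds. H5-C8 has to form and H5-C5 has to break. That is one hydrogen, H5, changing carbons. Here is the step as drawn: `C[C:8]#[N+:7][C-:6](c1ccco1)[CH:3]=[C:9](C)[CH3:5]>>C/[CH:8]=[N:7]/[C:6](c1ccco1)=[CH:3]\[C:9](C)=[CH2:5]`. As drawn, from left to right, this step is a [1,6] shift of hydrogen from a methyl group, cis to the dipole on the far carbon of the vinyl group, to the nitrile carbon of a C-vinyl nitrile ylide, giving a 2-azatriene.

Now I read the reactant, atom by atom. C5 is a methyl carbon on C9. C9 carries a second methyl group and a double bond to C3. C3 is joined to C6. C6 carries the furan ring and bears the formal minus charge. N7 bears the formal plus charge and stands between C6 and C8. C8 is the nitrile carbon, with a methyl group of its own. I count the chain from C5: C9, C3, C6, N7, C8. That makes six atoms, C5 included. H5 starts at one end of that chain and finishes at the other.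

Then the product. Neither formal charge is left in the drawing. C5-C9 rises to a double bond. C9-C3 drops to a single bond. C3-C6 rises to a double bond. N7-C8 drops from a triple to a double bond. C8 now holds the former H5 and its methyl group. The furan ring stays on C6. That settles the drawn changes.

The drawing leaves the path open: where its highest point lies, how high that point is, and how the two ends compare. I fix my terms for that. Unless the sentence names something else, read every energy as electronic energy at B3LYP-D3(BJ)/def2-SVP in the gas phase and every barrier as measured from the minimum at the reactant end of the path. The charges are IAO charges and the bond orders are of Wiberg's kind, in the IAO basis.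

I follow H5 along the path. The path runs in one stage. Where does H5 stand between C5 and C8 at the midpoint of the stretch? Once 50% of the stretch of the path in which the bonds change lies behind, the electronic energy at B3LYP-D3(BJ)/def2-SVP in the gas phase has come to 9.9 kcal/mol above the minimum at the reactant end of the path; H5-C8 measures 1.58 Å (bond order 0.24), H5-C5 measures 1.19 Å (0.69).

Where does the transition state lie? The transition state comes at 57% of the stretch of the path in which the bonds change. How high is it? The calculation gives a barrier of 10.7 kcal/mol in electronic energy above the minimum at the reactant end of the path at B3LYP-D3(BJ)/def2-SVP in the gas phase. Beside it I set a barrier of 14.1 kcal/mol in electronic energy above the minimum at the reactant end of the path at ωB97M-V/def2-TZVP//B3LYP-D3(BJ)/def2-SVP in the gas phase. How far have the two bonds gone at that saddle point? At the transition state the two forming and breaking bonds stand, on average, at 43% of their change in bond order; under 40% counts as early and over 60% as late, so it is central; the per cent of the stretch measures something else, the place on the way.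

Past the saddle point I look at C5 and C8 once more. How do H5-C5 and H5-C8 stand now? Once 94% of the stretch of the path in which the bonds change lies behind, the electronic energy at B3LYP-D3(BJ)/def2-SVP in the gas phase has come to 4.5 kcal/mol below the minimum at the reactant end of the path; H5-C8 measures 1.10 Å (bond order 0.86), H5-C5 measures 1.96 Å (0.05). From the point at 94% of that stretch the energy has 13.3 kcal/mol yet to fall to the minimum at the product end of the path. The calculation finds a reaction energy that comes to -17.8 kcal/mol in electronic energy between the minima at the two ends of the path at B3LYP-D3(BJ)/def2-SVP in the gas phase.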